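I begin with what the forecaster had in front of it: the structures, the bonds that change, the level and the medium. It had no number from the calculation. I write the reaction down so that I can read it.

`c1(ccc(Br)s1)C1CC(=O)N[C@@]2(C3CC[N:5](CC3)C2)CN=1.C[CH2:6][Br:8]>>C[CH2:6][N@+:5]12CC[C@H](CC1)[C@]1(CN=C(c3ccc(Br)s3)CC(=O)N1)C2.[Br-:8]`

As drawn, the step is a halide displacement at carbon by a tertiary amine.

I read the drawing. N5 is the tertiary nitrogen of the bicyclic cage in the substrate. C6 is the methylene carbon of the bromoethane, and it carries Br8. N5-C6 forms. C6-Br8 breaks. The substrate has a second bromine, on its thiophene ring. That one is not Br8, and no bond to it changes. On the right of the arrow N5 bears four carbons and a positive charge, and Br8 stands alone as bromide.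

Now the forecaster's reasoning. The forecaster reasoned that two neutral partners must become an ion pair with nothing around them to shelter the charges. It reasoned that the cage would hold its alkyl groups back and leave the lone pair on N5 exposed. It expected the methyl group on C6 to raise the barrier. It expected bromide to leave well and to keep the barrier in check. From all this it guessed one barrier. For the geometry, the forecaster reasoned that C6-Br8 would have to stretch far before the ions were stabilised. It expected N5-C6 to stand well above its final length. It guessed one length for each bond.

I turn to the calculation.

OrbMol v2 (a neural network potential) yielded the energies and structures.

One convention covers every energy here: gas-phase electronic energy is meant, counted from the complex of both partners, except where stated.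

How high is the climb? The calculation yields a 27.9 kcal/mol barrier. The blind guess of 20.5 kcal/mol for the barrier turned out 7.4 kcal/mol too low. The path was traced from one initial conformer.

Then the geometry. I take the three reacting atoms as one line of sight, and the computed structure has N5-C6-Br8 at 161° at the transition state.

N5-C6 comes next. The computed structure has N5-C6 at 1.97 Å at the transition state. The forecast of 2.08 Å for N5-C6 was 0.11 Å too long. For comparison, the other side of this step has N5-C6 of length 1.51 Å at the product end.

I want a second measure of both bonds. Charges and Wiberg bond orders were taken from GFN2-xTB. I read an N5-C6 bond order of 0.35 in the transition state and a C6-Br8 bond order of 0.53.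

Now the bond that breaks. The bromoethane side carries C6-Br8 at 1.95 Å at the path's start. Against that stands a C6-Br8 distance of 2.52 Å in the transition structure. The forecast of 2.50 Å for C6-Br8 came out 0.02 Å too short. The potential was built to copy ωB97M-V with def2-TZVPD.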